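`C[C:9](=O)[OH:5].CO[CH:7]=[CH2:2]`

What has to happen to C7-C9, C2-O5, C9-O5 and C7-C2 in `C[C:9](=O)[OH:5].CO[CH:7]=[CH2:2]>>CO[CH:7]([C:9](C)=O)[CH2:2][OH:5]`? This step is classed by the bonds that change in it: a carbon-carbon bond forms, a carbon-oxygen bond forms, a carbon-oxygen bond breaks and a carbon-carbon double bond becomes a single bond; the other members are steps that start from two molecules, taken from a public data set and computed anew, that share this pattern. Membership goes by the changing bonds and by which of them share an atom, not by what else the molecules bear; the largest member has 10 non-hydrogen atoms.

Which molecules carry these atoms? One is acetic acid. Its carboxyl carbon C9 bears a methyl group, a carbonyl oxygen and the hydroxyl oxygen O5, and O5 bears the acid's hydrogen. The other is methyl vinyl ether. C7 and C2 are the two carbons of its double bond: C7 bears the methoxy group and one hydrogen, and C2 is a methylene end with two hydrogens.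

What happens between the four reacting atoms? C7-C9 forms, joining the carboxyl carbon of the acid to the methoxy-bearing carbon of the ether. C2-O5 forms, joining the hydroxyl oxygen to the methylene end. C9-O5 breaks, parting that oxygen from the carboxyl carbon. C7-C2 drops to a single bond. At the saddle point C7, C9, O5 and C2 form a ring of four atoms.

What is new in the product? It is a ketone: C7 now bears the acetyl group, with C9 as the ketone carbon, and C2 now bears the hydroxyl group.

The geometries come from B3LYP-D3(BJ)/def2-SVP; the barriers, electronic energies in the gas phase, count from the separated molecules. Between B3LYP-D3(BJ)/def2-SVP and ωB97M-V/def2-TZVP this step's barrier moves by +4.2 kcal/mol: from 64.6 kcal/mol to 68.8 kcal/mol. In its class, 179 steps computed alike, the same change comes to +5.3 kcal/mol in the median and to between +2.7 kcal/mol and +9.2 kcal/mol in eight of ten: this step lies inside that span. Take the barrier at B3LYP-D3(BJ)/def2-SVP of a next step computed alike and add the median of its class; the barrier at ωB97M-V/def2-TZVP should lie within 3.9 kcal/mol of that: the sum lay that near in eight of ten or more of the steps counted. With nothing added this step's barriers at B3LYP-D3(BJ)/def2-SVP and at ωB97M-V/def2-TZVP lie 4.2 kcal/mol apart; the sum with the median, 69.9 kcal/mol, is 1.1 kcal/mol off, within the allowance. This step is one of the 179 steps counted.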